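Look at the two molecules as drawn. Here is the diene, `CO/[CH:7]=[CH:5]/[CH:2]=[CH2:6]`: a chain of four carbons, C7, C5, C2 and C6, with a methoxy group on C7 and a methylene end at C6. And here is the dienophile, `O=C1NC(=O)[CH:1]=[CH:4]1`: a ring of five atoms, with C1 and C4 joined by a double bond and a carbonyl group next to each of them. The ring nitrogen carries a hydrogen and stands between the two carbonyl groups.

What happens when you bring them together? Write the reaction out: `CO/[CH:7]=[CH:5]/[CH:2]=[CH2:6].O=C1NC(=O)[CH:1]=[CH:4]1>>CO[C@@H:7]1[CH:5]=[CH:2][CH2:6][C@@H:4]2C(=O)NC(=O)[C@H:1]12`. Two bonds form, C6-C4 and C7-C1, and a new ring of six carbons closes. Along the way C6-C2 drops to a single bond, C5-C7 drops to a single bond and C4-C1 drops to a single bond, while C2-C5 rises to a double bond.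

Now where is the fork? The bonds are the same on both paths, and what differs is the name. On the endo path the ring that holds C4 and C1 points towards the diene's two inner carbons, C2 and C5, and the product is `CO[C@@H:7]1[CH:5]=[CH:2][CH2:6][C@@H:4]2C(=O)NC(=O)[C@@H:1]21`. On the exo path that ring points away from C2 and C5, and the product is `CO[C@H]1C=CC[C@@H]2C(=O)NC(=O)[C@H]12`.

Which of the two should have the lower barrier? Try it from the structures alone, as a forecaster did. The forecaster reasoned that the methoxy group would hit the imide ring in neither arrangement. It thought that the carbonyl carbons in the endo arrangement would sit close to C5 and C2, and that the pi system of the diene could donate into the empty orbital of the two carbonyl groups. The forecaster argued that the exo arrangement would lack this and gain little in return. It reasoned that the methoxy group on C7 would strengthen this donation. The forecaster expected that the endo transition state would lie below the exo one and guessed a size for the gap.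

Here the level is ωB97M-V/def2-TZVP//B3LYP-D3(BJ)/def2-SVP in the gas phase, energies are told in electronic energy and a barrier is measured from the separated molecules, save where something else is named. The blind forecast that the endo path would have the lower barrier holds: the barrier in electronic energy above the separated molecules at ωB97M-V/def2-TZVP//B3LYP-D3(BJ)/def2-SVP in the gas phase on the endo path, 10.8 kcal/mol, is lower than that on the exo path, 14.3 kcal/mol. On the size of the gap, the blind forecast of 2.5 kcal/mol for the gap by which the endo path would lie below the other, both barriers taken in electronic energy above the separated molecules at ωB97M-V/def2-TZVP//B3LYP-D3(BJ)/def2-SVP in the gas phase, came out 1.0 kcal/mol too small, which counts as a hit.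

Where does that leave the two paths? The endo path is favoured over the exo path, of the paths computed, and the barrier in electronic energy above the separated molecules at ωB97M-V/def2-TZVP//B3LYP-D3(BJ)/def2-SVP in the gas phase of the exo path lies 3.5 kcal/mol above that of the endo path.

Now look inside the two saddle points. For the bonds, the bond orders are of Wiberg's kind, in the IAO basis, at B3LYP-D3(BJ)/def2-SVP. How far along the path do they stand? The transition state is early in both paths. Which forming bond has gone further? On the endo path, C6-C4 is further along than C7-C1 at the endo transition state. Turn to the exo path: C6-C4 is further along than C7-C1 at the exo transition state. Now lay the two saddle points next to each other: the two paths are about the same in the mean share of their change in bond order that the two forming bonds have made, the share of its change in bond order that C6-C4 has made, the share of its change in bond order that C7-C1 has made and the synchronicity, all at the transition state.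

One more look at the barriers: the barrier in electronic energy above the separated molecules at B3LYP-D3(BJ)/def2-SVP in the gas phase on the exo path, 6.0 kcal/mol, is higher than that on the endo path, 3.5 kcal/mol. And the products? The reaction energy in electronic energy between the separate, relaxed molecules of the two sides at ωB97M-V/def2-TZVP//B3LYP-D3(BJ)/def2-SVP in the gas phase on the endo path, -44.8 kcal/mol, is lower than that on the exo path, -43.7 kcal/mol.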